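`FC(F)(F)[C:9]1=[C:6](C(F)(F)F)[C@@H:5]2O[C@H:4]1[CH:3]=[CH:2]2`

The two reactants differ at one atom, the bridgehead carbon C5. In the parent, `FC(F)(F)[C:9]1=[C:6](C(F)(F)F)[C@@H:5]2O[C@H:4]1[CH:3]=[CH:2]2`, C5 carries a hydrogen; in the other member, `FC(F)(F)[C:9]1=[C:6](C(F)(F)F)[C@:5]2(C3OCCO3)O[C@H:4]1[CH:3]=[CH:2]2`, the same carbon carries a 1,3-dioxolan-2-yl group, a five-membered ring joined to C5 through the ring carbon that stands between its two oxygens. The rest of the skeleton is shared. An oxygen bridge links C4 and C5, C2 and C3 are the two alkene carbons of one bridge, and C6 and C9 are joined by a double bond and each bear a trifluoromethyl group. The reaction of the parent is drawn as `FC(F)(F)[C:9]1=[C:6](C(F)(F)F)[C@@H:5]2O[C@H:4]1[CH:3]=[CH:2]2>>FC(F)(F)[C:9]#[C:6]C(F)(F)F.o1[cH:5][cH:2][cH:3][cH:4]1`, and that of the substituted member as `FC(F)(F)[C:9]1=[C:6](C(F)(F)F)[C@:5]2(C3OCCO3)O[C@H:4]1[CH:3]=[CH:2]2>>FC(F)(F)[C:9]#[C:6]C(F)(F)F.C1COC([c:5]2o[cH:4][cH:3][cH:2]2)O1`. Two bonds break, C5-C6 and C4-C9, releasing the same alkyne and leaving a furan ring that in the second member bears the group on C5. The group thus sits on an atom that loses a bond, while C4, at the other end of the oxygen bridge, carries a hydrogen in both members.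

From the structures, the 1,3-dioxolan-2-yl group would not be expected to couple strongly to the furan ring taking shape or to the alkyne. The forecaster reasoned that this group would push the reactant up in energy at a quaternary bridgehead, and that breaking C5-C6 would give relief as C5 moved toward a planar ring carbon. The forecaster mistakenly thought that lone pairs on the oxygens of the group should also weakly stabilise the character developing at C5; a saturated carbon separates those oxygens from C5, so their lone pairs cannot conjugate with it. The forecaster expected both effects to point the same way, with the 1,3-dioxolan-2-yl member having the lower barrier by a small gap.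

Unless something else is named, an energy here is an electronic energy at ωB97M-V/def2-TZVP on geometries from B3LYP-D3(BJ)/def2-SVP in the gas phase, and a barrier is counted from the reactant at its lowest located minimum. The blind forecast that the 1,3-dioxolan-2-yl member would have the lower barrier does not hold: the barrier in electronic energy above the reactant at its lowest located minimum at ωB97M-V/def2-TZVP//B3LYP-D3(BJ)/def2-SVP in the gas phase for the hydrogen member, 37.9 kcal/mol, is lower than that for the 1,3-dioxolan-2-yl member, 39.9 kcal/mol. As for the size of the difference, the blind forecast of 2.0 kcal/mol for the gap by which the 1,3-dioxolan-2-yl member would lie below the other, both barriers taken in electronic energy above the reactant at its lowest located minimum at ωB97M-V/def2-TZVP//B3LYP-D3(BJ)/def2-SVP in the gas phase, came out 4.0 kcal/mol too large. Read from the hydrogen member to the other, the barrier in electronic energy above the reactant at its lowest located minimum at ωB97M-V/def2-TZVP//B3LYP-D3(BJ)/def2-SVP in the gas phase of the 1,3-dioxolan-2-yl member lies 2.0 kcal/mol above that of the hydrogen member.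

The next place to look is the transition state of each member, and the bond to ask about at the start is C5-C6, the one that ends on the substituted carbon. In the calculation, C5-C6 at the transition state of the 1,3-dioxolan-2-yl member, 2.25 Å, is longer than that bond at the transition state of the hydrogen member, 2.16 Å. Each member's two breaking bonds can then be set side by side. C5-C6 at the transition state of the hydrogen member, 2.16 Å, and C4-C9, 2.17 Å, are about the same, whereas C4-C9 at the transition state of the 1,3-dioxolan-2-yl member, 2.14 Å, is shorter than C5-C6, 2.25 Å.

Bond orders give a second view of the same two bonds. The bond orders are of Wiberg's kind, in the IAO basis, at B3LYP-D3(BJ)/def2-SVP. By this measure, C4-C9 and C5-C6 are about equally far along at the transition state of the hydrogen member, and at the transition state of the 1,3-dioxolan-2-yl member, C5-C6 and C4-C9 are about equally far along. The transition state is late in both members, and the two members are about the same in the C4-C9 distance, the mean share of their change in bond order that the two breaking bonds have made and the synchronicity, all at the transition state.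

The end of the step comes next. The reaction energy in electronic energy between the separate, relaxed molecules of the two sides at ωB97M-V/def2-TZVP//B3LYP-D3(BJ)/def2-SVP in the gas phase for the hydrogen member, 25.8 kcal/mol, is lower than that for the 1,3-dioxolan-2-yl member, 27.3 kcal/mol.

Does the C5-C6 distance at the transition state go along with the barrier here?

In this pair the lower barrier in electronic energy above the reactant at its lowest located minimum at ωB97M-V/def2-TZVP//B3LYP-D3(BJ)/def2-SVP in the gas phase goes with the shorter C5-C6 distance at the transition state.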